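Look at this step with me: `CC(C)C[N@H+:3](C)[BH3-:9].O=[C:7]=[O:1]>>CC(C)C[N:3](C)[BH2:9].O=[CH:7][OH:1]`. The forecaster's first thought was that the boron-bound hydrogen would leave as a hydride for the carbon of carbon dioxide and that the nitrogen-bound hydrogen would leave as a proton for an oxygen. As drawn, from left to right, this step is a transfer of two hydrogens from an amine borane to carbon dioxide. Partner A is `[BH3-:9][N@@H+:3](C)CC(C)C`, which bears N3, H9, H3 and B9, and partner B is `O=[C:7]=[O:1]`, which bears O1 and C7. What must change, going by the drawing? H3-O1 and H9-C7 form, while H3-N3 and B9-H9 break.

What did the forecaster make of carbon dioxide? The forecaster judged it to be a weak hydride acceptor. It reasoned that C7 would be only moderately electrophilic and that the oxygens would be poor proton acceptors until the arriving hydride had pushed negative charge onto O1. From this the forecaster expected B9-H9 to be strongly stretched at the transition state and H3-N3 to be only mildly lengthened.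

And the height of the barrier? The methyl and isobutyl groups should make the nitrogen more basic and push electron density onto boron, which would make the hydride more available and lower the barrier a little. The forecaster thought the isobutyl group would slightly impede the approach, and it judged that the boron-nitrogen product would be only modestly stabilized. The forecaster reasoned that these opposing effects would settle its figure for the barrier. The forecaster pictured a central transition state.

Now to the calculation, and to the bond leaving nitrogen. The optimised structures have H3-N3 at 1.02 Å at the reactant end of the path and H3-N3 at 1.26 Å at the transition state. The forecast of 1.18 Å for H3-N3 is 0.08 Å shorter than the calculated value and counts as a hit.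

What about the bond leaving boron? The path opens with B9-H9 at 1.23 Å at the reactant end of the path and the saddle point has B9-H9 at 1.55 Å at the transition state. The forecast of 1.40 Å for B9-H9 is 0.15 Å shorter than the calculated value.

Turn to the receiving atoms. The saddle point has H3-O1 at 1.23 Å and H9-C7 at 1.23 Å. At the far end of the path you find H3-O1 at 0.98 Å at the product end of the path and H9-C7 at 1.12 Å.

How far has each bond come? Bond orders are Wiberg bond orders in the IAO basis and charges are IAO charges, at B3LYP-D3(BJ)/def2-SVP. H3-N3 stands at 48% of its change in bond order at the transition state, and B9-H9 stands at 69% of its change in bond order. For the new bonds, H3-O1 stands at 50% of its change in bond order, and H9-C7 stands at 69% of its change in bond order. On average the four forming and breaking bonds stand at 59% of their change in bond order. Alongside these, the saddle point carries a synchronicity of 0.89 at the transition state. The blind forecast that the transition state would be central holds: this is a central transition state. Along the path the bonds change in one stage.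

Two bonds in the frame deserve a look as well, the carbon-oxygen bond and the boron-nitrogen bond. The saddle point has a bond order of 1.37 for C7-O1 at the transition state and a bond order of 0.97 for B9-N3.

Where does the charge go? Partner A has given up 0.39 e of charge at the transition state, and partner B has taken up 0.39 e of charge at the transition state. On boron, the path opens with -0.36 e on B9 at the reactant end of the path and the saddle point has -0.07 e on B9 at the transition state. On carbon, you read 0.70 e on C7 at the reactant end of the path and 0.50 e on C7 at the transition state.

What remains is the energy. Here the level is ωB97M-V/def2-TZVP//B3LYP-D3(BJ)/def2-SVP in the gas phase, energies are told in electronic energy with zero-point energy and a barrier is measured from the complex of the two partners, save where something else is named. Take the balance of the step: the calculation arrives at a reaction energy of 6.5 kcal/mol between the minima at the two ends of the path, in electronic energy with zero-point energy at ωB97M-V/def2-TZVP//B3LYP-D3(BJ)/def2-SVP in the gas phase. Which pairing of frontier orbitals is the closer one? The gap from the HOMO of partner A to the LUMO of partner B at B3LYP-D3(BJ)/def2-SVP, 8.0 eV, is smaller than the gap from the HOMO of partner B to the LUMO of partner A at B3LYP-D3(BJ)/def2-SVP, 10.8 eV.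

What does it cost to bend the two molecules into shape? The electronic distortion energy of partner B at B3LYP-D3(BJ)/def2-SVP in the gas phase, 42.0 kcal/mol, is smaller than that of partner A, 47.9 kcal/mol. Against that cost stands an electronic interaction energy of -72.8 kcal/mol between the two distorted partners at the transition state at B3LYP-D3(BJ)/def2-SVP in the gas phase.

So how high is the climb from the complex? The barrier in electronic energy with zero-point energy above the complex of the two partners in the gas phase, always with the saddle point and the minima on both sides as optimised at B3LYP-D3(BJ)/def2-SVP, comes to 21.6 kcal/mol at B3LYP-D3(BJ)/def2-SVP, 23.9 kcal/mol at B3LYP-D3(BJ)/6-31G(d), 19.8 kcal/mol at PBE0-D3(BJ)/def2-SVP, 25.8 kcal/mol at ωB97X-D/6-311+G(d,p) and 27.1 kcal/mol at ωB97M-V/def2-TZVP. The blind forecast of 27.0 kcal/mol for the barrier in electronic energy with zero-point energy above the complex of the two partners at ωB97M-V/def2-TZVP//B3LYP-D3(BJ)/def2-SVP in the gas phase lies 0.1 kcal/mol under the calculated value and counts as a hit.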